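Question: what barrier and what transition state belong to the reaction of `O=[C:1]=[CH:8]Br` with `[O:4]=[CH:7]c1cc(F)cc(F)c1` to give `O=C1O[C@@H](c2cc(F)cc(F)c2)[C@@H]1Br`?

Seeing the two structures, the forecaster thought of a thermal cycloaddition of a ketene across the carbonyl of an aromatic aldehyde. It reasoned that the central ketene carbon C1 should be strongly electrophilic. The forecaster argued that C1 would be flanked by its own oxygen and by a terminal carbon whose bromine would pull further density away. It judged O4 to be the most nucleophilic site of the aldehyde. The forecaster reasoned that the two ring fluorines would make O4 a poorer donor than the oxygen of a plain benzaldehyde. The lone pair of O4 reaching toward C1 should then be the first and dominant interaction. The forecaster assumed that C8-C7 would form only as the ring closes. It expected C1-O4 to be close to a bond at the transition state and C8-C7 to be still long. For the barrier, the forecaster reasoned that an uncatalysed cycloaddition of this type would pay an entropic cost. It also thought that the electron-poor aldehyde should raise the intrinsic electronic barrier and that the electrophilic ketene should partly compensate. The forecaster concluded that one bond well advanced and the other barely begun would average out to a central transition state.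

Now to the calculation. Partner A is `O=[C:1]=[CH:8]Br`, which bears C1 and C8, and partner B is `[O:4]=[CH:7]c1cc(F)cc(F)c1`, which bears O4 and C7. C1 is bonded to an oxygen and to C8, and C8 bears the bromine. C7 is the aldehyde carbon, bonded to O4 and to the difluorophenyl ring. C8-C7 and C1-O4 form, while C8-C1 and C7-O4 each drop to a single bond. The drawn product has a four-membered ring.

The saddle point joining the two sides has a single imaginary frequency of 223i cm-1. How long are the two forming bonds there? The optimised structure has a C1-O4 distance of 1.63 Å at the transition state. The forecast of 1.90 Å for C1-O4 was 0.27 Å too long. The other forming bond stands at a C8-C7 distance of 2.55 Å. The forecast of 2.40 Å for C8-C7 was 0.15 Å too short, which counts as a hit. The path ends with a C8-C7 distance of 1.55 Å at the product end of the path and a C1-O4 distance of 1.37 Å.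

How far have the bonds come at the saddle point? To measure that, the charges are IAO charges and the bond orders are of Wiberg's kind, in the IAO basis, at B3LYP-D3(BJ)/def2-SVP. The computed structure has a C1-O4 bond order of 0.58 at the transition state and a C8-C7 bond order of 0.22. The two old double bonds stand at a C8-C1 bond order of 1.36 and a C7-O4 bond order of 1.38. C1-O4 has covered 55% of the way to its product bond order, and C8-C7 has covered 22% of the way to its product bond order. The two forming bonds have made 39% of their change in bond order on average. As for the position on the path, the blind forecast that the transition state would be central does not hold: this is an early transition state. Along the path the bonds change in one stage, and along the path C8-C7 lags behind C1-O4. The motion across the saddle point tells the same thing in its own terms: C1-O4 makes up 84% of the stretching of the two forming bonds in the imaginary mode, and C8-C7 makes up 16% of the stretching of the two forming bonds in the imaginary mode.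

What happens to the charge on the way up? On the aldehyde oxygen, the path runs from -0.39 e on O4 at the reactant end of the path to -0.31 e on O4 at the transition state. The aldehyde carbon goes from 0.26 e on C7 at the reactant end of the path to 0.19 e on C7 at the transition state. Counted by molecule, partner B has given up 0.12 e of charge at the transition state, and partner A has taken up 0.12 e of charge at the transition state. For the frontier orbitals, the gap from the HOMO of partner A to the LUMO of partner B at B3LYP-D3(BJ)/def2-SVP, 4.2 eV, is smaller than the gap from the HOMO of partner B to the LUMO of partner A at B3LYP-D3(BJ)/def2-SVP, 5.1 eV.

The energies come next, and for them the level is ωB97M-V/def2-TZVP//B3LYP-D3(BJ)/def2-SVP in the gas phase and the energies are given in free energy (low modes after Grimme, 1 atm), unless something else is named; a barrier is counted from the separated molecules. What does it cost to bend the two molecules into their saddle-point shapes, and what comes back? The 22.7 kcal/mol of electronic energy to distort partner A, the 5.1 kcal/mol of electronic energy to distort partner B and the electronic interaction energy of -16.2 kcal/mol between them add up to the barrier of 11.6 kcal/mol in electronic energy above the separated molecules at B3LYP-D3(BJ)/def2-SVP in the gas phase. The whole step has a reaction energy in free energy (low modes after Grimme, 1 atm) between the separate, relaxed molecules of the two sides at ωB97M-V/def2-TZVP//B3LYP-D3(BJ)/def2-SVP in the gas phase that comes to -15.7 kcal/mol.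

How high, then, is the barrier? The same geometries serve for five levels of theory. The barrier in free energy (low modes after Grimme, 1 atm) above the separated molecules in the gas phase, always with the saddle point and the minima on both sides as optimised at B3LYP-D3(BJ)/def2-SVP, comes to 26.6 kcal/mol at B3LYP-D3(BJ)/def2-SVP, 29.0 kcal/mol at B3LYP-D3(BJ)/def2-TZVP, 24.8 kcal/mol at PBE0-D3(BJ)/def2-SVP, 32.1 kcal/mol at ωB97X-D/def2-SVP and 33.4 kcal/mol at ωB97M-V/def2-TZVP. The blind forecast of 31.0 kcal/mol for the barrier in free energy (low modes after Grimme, 1 atm) above the separated molecules at ωB97M-V/def2-TZVP//B3LYP-D3(BJ)/def2-SVP in the gas phase was 2.4 kcal/mol too low.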